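What does this allylic azide do, and how much does its barrier depend on the kind of calculation?

Take the step as drawn: `C1CC1[C:4](=[CH2:8])[CH2:3][N:5]=[N+:1]=[N-:6]>>C1CC1[C:4]([CH2:8][N:6]=[N+:1]=[N-:5])=[CH2:3]`. The azide chain runs N5, N1, N6, with N5 on the methylene carbon C3, the formal positive charge on N1 and the formal negative charge on the free end N6. C3 is joined to C4, and C4 bears the cyclopropyl ring and a double bond to the methylene end C8. As drawn, from left to right, this step is a [3,3]-sigmatropic shift of an allylic azide (Winstein rearrangement). The molecules on the two sides of this step are the same, though atoms have changed places: the step is degenerate.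

The N6-C8 bond forms and the N5-C3 bond breaks in the same step. C4-C8 drops to a single bond and C3-C4 rises to a double bond. The product has its azide on C8 through N6, N5 is the new free end with the formal negative charge, and C3 is the new methylene end of the double bond to C4.

The geometries come from B3LYP-D3(BJ)/def2-SVP; the barriers, electronic energies in the gas phase, count from the reactant at its lowest located minimum. From B3LYP/def2-SVP to B3LYP-D3(BJ)/def2-SVP this step's barrier goes from 27.0 kcal/mol to 25.3 kcal/mol: by -1.7 kcal/mol. Among the 141 steps of its class computed alike the median move is -2.5 kcal/mol; between -3.1 kcal/mol and -1.7 kcal/mol lie eight of ten: this step lies at the upper edge of that span. A next step of this class computed alike: its barrier at B3LYP/def2-SVP plus the class's median, give or take 0.8 kcal/mol, is what to expect at B3LYP-D3(BJ)/def2-SVP: it held in eight of ten or more of these steps. The bare distance between this step's two barriers is 1.7 kcal/mol; once the median is added the distance is 0.8 kcal/mol (the sum: 24.5 kcal/mol): within the allowance. The 141 steps counted include this step.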